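What would somebody think on seeing `C=CC` and `NOC=O` side by side, with `C=C(C)C=O` and `NO` as the products? The forecaster pictured the four reacting atoms as a tight ring. It reasoned that orbital overlap in such a ring would be poor, and that the barrier should be high for that reason.

Before going further, what do the drawn structures themselves say? With labels the reaction is `C=[CH:7]C.N[O:1][CH:3]=O>>C=[C:7](C)[CH:3]=O.N[OH:1]`. C7 bears H7, a methyl group and a double bond to a methylene end. O1 stands between an amino group and the formyl carbon C3. Between reactants and products, C7-H7 breaks and C3-O1 breaks. C7-C3 forms and H7-O1 forms. The reacting atoms C7, H7, O1 and C3 make a ring of four atoms at the transition state.

What did the forecaster make of the groups around these atoms? It thought the vinylic bond to H7 would be strong. The forecaster expected the carbonyl group to make C3 electrophilic and so to help its move to C7. It judged O1 to be a poor acceptor for H7, so that this transfer would not be strongly driven. The forecaster thought the amino group on O1 might weaken the bond to C3 by lone-pair repulsion. It reasoned that the bonds given up and the bonds won would be nearly balanced in strength. With that balance and the tight ring, the transition state should be central. The forecaster expected both breaking bonds to be clearly stretched there, and it thought C3-O1 would be stretched more than C7-H7.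

Bond orders (Wiberg, IAO basis) and IAO charges are ours, at B3LYP-D3(BJ)/def2-SVP on the geometries of the RGD1 data set. The saddle point and the energies are that set's own: electronic energies at B3LYP-D3/TZVP in the gas phase, each side as the set optimised it, each molecule on its own. The set assigned the saddle point to this reaction with a trained classifier, and it reports no path followed from it at a DFT level.

What has to be known about the saddle point to begin with? The lengths of the two breaking bonds. The optimised structure has a C7-H7 distance of 1.32 Å at the transition state. On that bond to hydrogen: the forecast of 1.45 Å for C7-H7 is 0.13 Å longer than the calculated value and counts as a hit. The other breaking bond comes next, and the geometry shows a C3-O1 distance of 1.75 Å. The forecast of 1.95 Å for C3-O1 is 0.20 Å longer than the calculated value.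

And the two forming bonds? The same structure has a C7-C3 distance of 1.92 Å and an H7-O1 distance of 1.30 Å.

A length alone does not tell how much bonding is left, which is a question for the bond orders. For the breaking pair, the bond order of C7-H7 at the transition state, 0.43, is smaller than that of C3-O1, 0.54. For the forming pair, the bond order of H7-O1 at the transition state, 0.34, is smaller than that of C7-C3, 0.47.

How far has each bond come between the reactant picture and the product picture? For the breaking pair, C7-H7 has made 55% of its change in bond order at the transition state, and C3-O1 has made 52% of its change in bond order. The analysis adds that at the transition state, C7-H7 and C3-O1 are about equally far along. For the forming pair, C7-C3 has made 45% of its change in bond order at the transition state, and H7-O1 has made 39% of its change in bond order. Over the whole ring, the four forming and breaking bonds have made 48% of their change in bond order on average. The evenness of the four changes is expressed by a synchronicity of 0.92 at the transition state. Where does that place the saddle point? The blind forecast that the transition state would be central holds: the transition state is central.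

What remains is the energy, and here three quantities have to be known. How do the two sides compare? The calculation finds a 3.5 kcal/mol reaction energy. How high is the way back? The reverse reaction meets a reverse barrier above the separate products that comes to 60.7 kcal/mol. How high is the forward climb? The data set has a 64.2 kcal/mol barrier above the separate reactants. As to this height, the blind forecast of 58.0 kcal/mol for the barrier lies 6.2 kcal/mol under the calculated value.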